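Bonds to make in `COC(=O)[C:8]#[N+:4][S-:6].COC(=O)[C:9]#[C:3]c1ccccc1>>COC(=O)[c:8]1[n:4][s:6][c:9](C(=O)OC)[c:3]1-c1ccccc1`: C8-C3 and S6-C9. Two bonds form and none breaks outright. C8-N4 and C3-C9 both stay, each going from a drawn triple bond to a ring bond of the product.

Now the molecules, one at a time. The first partner, `COC(=O)[C:8]#[N+:4][S-:6]`, is a chain of three reacting atoms: C8 triple-bonded to N4, and N4 single-bonded to S6. N4 has the formal plus charge and S6 the formal minus charge. C8 bears a methyl ester group, and S6 bears nothing at all. The second partner, `COC(=O)[C:9]#[C:3]c1ccccc1`, has its triple bond between C9 and C3. C9 bears a methyl ester group and C3 bears a phenyl group, which makes this alkyne unsymmetrical, with a different group on each end. The product, `COC(=O)[c:8]1[n:4][s:6][c:9](C(=O)OC)[c:3]1-c1ccccc1`, is a five-membered ring of three carbons, one nitrogen and one sulfur, and it is drawn with no formal charges.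

As drawn, from left to right, this step is a 1,3-dipolar cycloaddition of a nitrile sulfide to an alkyne.

Going round the product ring: C8, N4, S6, C9, C3, and back to C8. The two outer atoms of the nitrile sulfide, C8 and S6, are the ones that take on a new partner. N4, in the middle, takes on none, and its link to sulfur is there on both sides of the arrow. On the alkyne, both C3 and C9 take on a new partner. The pairing as drawn is C8 with C3 and S6 with C9. So the new bond C8-C3 joins the ester-bearing carbon of one partner to the phenyl-bearing carbon of the other. The new bond S6-C9 joins the unsubstituted sulfur to the ester-bearing carbon of the alkyne. In the product, the phenyl group on C3 has an ester-bearing carbon on each side, C8 on one and C9 on the other. All three ring carbons carry a group, while N4 and S6 carry none. The formal charges on N4 and S6 are gone once the ring is closed.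

How far a bond has come means the share that it has made of its change in Wiberg bond order between the path's two ends; energies are electronic, at B3LYP-D3(BJ)/def2-SVP, in the gas phase, counted from the complex of the two partners. The barrier comes to 13.5 kcal/mol, the reaction energy to -72.0 kcal/mol. The saddle point has C8-C3 at 2.46 Å (bond order 0.18) and S6-C9 at 2.53 Å (bond order 0.26). At the saddle point the two forming bonds have come 18% of their way on the mean; its class, 205 steps computed alike, has a median of 18%, with eight of ten from 16% to 20%: this step lies inside that span. Cut in two at their median reaction energy, -75.4 kcal/mol, these steps part so: the more downhill half has its saddle points at a median of 17%, the other half at 19%: in this class the bonds have come less far at the saddle points of the more downhill steps; this step is of the less downhill half. Three classes, computed alike and ordered by their median reaction energies, each with that median and, behind it, the median of how far the bonds have come at its saddle points: this step's class, 205 steps: -75.4 kcal/mol, 18%; a 1,3-dipolar cycloaddition of an azimine to an alkene, 45 steps: -26.9 kcal/mol, 39%; a [2+2] cycloreversion of a beta-lactone to a ketene and a carbonyl compound, 143 steps: +25.4 kcal/mol, 62%. Within 2 points of the median of this step's class: there lie eight of ten or more of its steps, and so much a next step of the class has to allow for; less far the more downhill that next step is. B3LYP-D3(BJ)/def2-SVP puts this step's reaction energy too high: on the same geometries ωB97M-V/def2-TZVP gives -83.6 kcal/mol. At ωB97M-V/def2-TZVP the median reaction energy for this step's class would be about -83 kcal/mol in place of -75.4 kcal/mol.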